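How high is the barrier to the one new carbon-carbon bond of this step, and how far apart do the two carbons stand at the saddle point? The reaction as drawn is `c1c(O[CH:4]C(O)=O)ccc(-c2nocc3-c2ccc3C(c2ccc(cc2)OC)=O)c1.c1cccc(c1)S(=O)([CH:3]=[CH2:1])=O>>c1cc(OC)ccc1C(=O)c1c2-c(cc1)c(-c1ccc(cc1)O[C@@H:4]([CH2:1][CH:3]S(c1ccccc1)(=O)=O)C(O)=O)noc2`. The step is an attack of a carbon radical on an alkene that bears an acceptor group. On the left, C4 of the substrate carries one hydrogen, an aryl ether oxygen and a carboxylic acid group, which gives it three neighbours. In the phenyl vinyl sulfone, C1 is the methylene end of the alkene, and C3 bears the phenylsulfonyl group. On the right, C4 and C1 are bonded, and C4 has become a stereocentre with four neighbours. C3 now has three neighbours: one hydrogen, the sulfur of the sulfonyl group and C1. The drawing therefore asks for two changes: C4-C1 forms, and C1-C3 becomes single. Two questions are open. How long is the forming bond at the saddle point, and how much of the stretch of the alkene bond is present there? The double bond of the alkene appears as C1-C3 at 1.32 Å at the path's start. The saddle point has a C4-C1 separation of 2.15 Å at the transition state and C1-C3 at 1.36 Å at the saddle. The two bonds then stand as C4-C1 at 1.53 Å at the path's end and C1-C3 at 1.48 Å at the path's end. What does it cost in energy to reach that saddle point? For the energies, counting starts at the complex of both partners, with gas-phase electronic energy. Geometries and energies were obtained with a neural network potential named OrbMol v2. The computation finds a barrier of 10.7 kcal/mol. And where does the step come out? Its balance is a -12.6 kcal/mol reaction energy between the two end minima. Only one starting conformer and arrangement of the partners was followed. The potential mimics ωB97M-V/def2-TZVPD.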